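The forecaster saw two drawn reactants, `C[CH:6]=[CH2:4]` and `[H]/N=[CH:2]/[C:8](CC)=[N:5]\[H]`, the two drawn products, `CC[C:8]#[N:5]` and `[H]/N=[CH:2]/[CH:6](C)[CH3:4]`, and the list of bonds that change; it saw no energy, no length and no bond order from any calculation. The drawings themselves fix the bookkeeping. In the reactants H5 sits on N5, C2 is bonded to C8, and C6 and C4 share the double bond of the alkene. In the products C4-H5 and C6-C2 are new bonds, H5-N5 and C2-C8 are lost, and C8 and N5 belong to a cyano group. The six reacting atoms are C2, C8, N5, H5, C4 and C6.

The forecaster reasoned that the products should lie below the reactants, because the new carbon-carbon bond, the new carbon-hydrogen bond and the added pi bond of the nitrile would repay what is given up. The forecaster thought that the cost would come from stretching a carbon-carbon sigma bond in the same motion that moves a hydrogen, and it reasoned that the barrier should therefore exceed that of a plain hydrogen shift. The forecaster judged that the imine remaining on C2 would soften this cost. From the energy balance the forecaster concluded that the transition state should be central. It expected the contact of the hydrogen with C4 to be shortened there, and it expected the contact of C6 with C2 to be still long.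

The energies are electronic energies at B3LYP-D3/TZVP in the gas phase, each side as the set optimised it, each molecule on its own: the energies and the saddle point come from the RGD1 data set, which assigned the saddle point to this reaction with a trained classifier and reports no path followed from it at a DFT level. Ours are the bond orders (Wiberg, IAO basis) and the IAO charges, at B3LYP-D3(BJ)/def2-SVP on the set's geometries.

The geometry of the saddle point comes before the energies. The reacting atoms form a ring of six atoms there. For the hydrogen and its new partner, the optimised structure has C4-H5 at 1.38 Å at the transition state. On this distance, the forecast of 1.45 Å for C4-H5 was 0.07 Å too long, which counts as a hit. The bond that the hydrogen leaves appears as H5-N5 at 1.23 Å. The carbon-carbon contact between the two partners is the next question, and the calculation finds C6-C2 at 1.77 Å. The forecast of 2.15 Å for C6-C2 was 0.38 Å too long. The breaking carbon-carbon bond of the ring is found as C2-C8 at 1.71 Å.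

Bond orders translate these lengths into shares of change. For the two bonds that form: C4-H5 stands at 40% of its change in bond order, and C6-C2 stands at 67% of its change in bond order. For the two bonds that break: H5-N5 stands at 43% of its change in bond order, and C2-C8 stands at 30% of its change in bond order. The two bonds that only change their order show a bond order of 2.14 for C8-N5 and a bond order of 1.23 for C6-C4. One figure gathers the four shares: on average the four forming and breaking bonds stand at 45% of their change in bond order. As to where the saddle point stands between the two sides, the blind forecast that the transition state would be central holds: the transition state is central.

The energies remain. The balance between the two sides is a reaction energy that comes to -19.1 kcal/mol. The back reaction faces a 74.9 kcal/mol reverse barrier above the separate products. In the forward direction the computed result is a barrier above the separate reactants that comes to 55.8 kcal/mol. Against that height, the blind forecast of 38.0 kcal/mol for the barrier was 17.8 kcal/mol too low.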